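The two partners are `N#CC[N:5]=[N+:7]=[N-:3]` and `C/[CH:9]=[CH:1]/CO`. In the azide, N5 is the nitrogen that carries the cyanomethyl group; N7 is the central nitrogen, drawn with a positive formal charge; N3 is the terminal nitrogen, drawn with a negative formal charge. In the alkene, C9 bears a methyl group and C1 bears a hydroxymethyl group, and the two substituents are drawn trans across the double bond. The product is `C[C@@H:9]1[N:5](CC#N)[N:7]=[N:3][C@H:1]1CO`, a ring of five atoms as drawn, made of three nitrogens and two carbons. The methyl group still sits on C9 and the hydroxymethyl group on C1.

Reading the reaction `N#CC[N:5]=[N+:7]=[N-:3].C/[CH:9]=[CH:1]/CO>>C[C@@H:9]1[N:5](CC#N)[N:7]=[N:3][C@H:1]1CO` from left to right, two bonds form. N5-C9 forms between the substituted nitrogen and the methyl-bearing carbon. N3-C1 forms between the terminal nitrogen and the carbon next to the hydroxymethyl group. Within the alkene, C9-C1 drops to a single bond. Within the azide, N5-N7 drops to a single bond, while N7 and N3 remain joined by a double bond in the drawing and the formal charges disappear. At the transition state the reacting atoms form a ring of five atoms.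

The drawings leave several things open. Does the ring close in a single passage or through an intermediate? Where along the path does the transition state lie? How long are the two new bonds at different places on the path, and what does the energy do there? How high is the barrier?

Two conventions are needed for what comes next. Throughout, by bond order is meant the Wiberg bond order in the IAO basis. Further, energies are given in electronic energy at B3LYP-D3(BJ)/def2-SVP in the gas phase, unless something else is named, and a barrier is counted from the complex of the two partners.

On the overall form of the path, the path runs in one stage.

The place to look on the reactant side of the summit is the pair of contacts between the azide ends and the alkene carbons. According to the calculation, 23% into the stretch of the path in which the bonds change, the electronic energy at B3LYP-D3(BJ)/def2-SVP in the gas phase stands at 15.1 kcal/mol above the complex of the two partners; N5-C9 is 2.40 Å long (bond order 0.13), N3-C1 is 2.38 Å long (0.16).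

The next matter is the position of the summit itself. In the computed profile, the transition state lies at 41% of the stretch of the path in which the bonds change; judged by how far the bond changes have come, the transition state is early.

How do the two new bonds proceed through their own changes? For the bond at the substituted nitrogen, N5-C9 reaches half of its change at 59% of the stretch of the path in which the bonds change. For the bond at the terminal nitrogen, N3-C1 reaches half of its change at 52% of that stretch.

Beyond the summit, the same two contacts are again what there is to look at, now on the product side of the path. There, 77% into the stretch of the path in which the bonds change, the electronic energy at B3LYP-D3(BJ)/def2-SVP in the gas phase stands at 2.1 kcal/mol above the complex of the two partners; N5-C9 is 1.87 Å long (bond order 0.69), N3-C1 is 1.73 Å long (0.80).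

There remains the height of the summit. The path's own profile yields a barrier of 17.5 kcal/mol in electronic energy above the complex of the two partners at B3LYP-D3(BJ)/def2-SVP in the gas phase. A single-point evaluation on the same geometries returns a barrier of 22.6 kcal/mol in electronic energy above the complex of the two partners at ωB97M-V/def2-TZVP//B3LYP-D3(BJ)/def2-SVP in the gas phase.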